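In `C/[N+:2]([O-:7])=[CH:6]/C1CC1`, C6 carries a cyclopropyl ring and a double bond to N2. N2 carries a methyl group and O7 as well as the positive formal charge, and O7 bears the negative formal charge. In `C/[CH:8]=[CH:3]\CC#N`, the double bond joins C8, which carries a methyl group, to C3, which carries a cyanomethyl group: a methylene unit with the cyano group at its end. The step as drawn is `C/[N+:2]([O-:7])=[CH:6]/C1CC1.C/[CH:8]=[CH:3]\CC#N>>C[N:2]1[O:7][C@H:8](C)[C@H:3](CC#N)[C@@H:6]1C1CC1`. The step drawn here, read from left to right, is a 1,3-dipolar cycloaddition of a nitrone to an alkene. C6 and O7 are the two ends of the three-atom unit, and they meet C3 and C8 of the alkene. C6-C3 forms and O7-C8 forms, so two new bonds close a ring of N2, O7, C8, C3 and C6. C6-N2 drops to a single bond, and C3-C8 drops to a single bond.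

The saddle point of this step and the minima on both sides were optimised at B3LYP-D3(BJ)/def2-SVP in gas phase, and the transition state has the exo shape. Every other level named below is a single point on those optimised structures. What barrier does each level give for this saddle point? How far does each value lie from the one at the level of the geometry? Here the level is B3LYP-D3(BJ)/def2-SVP in the gas phase, energies are told in electronic energy and a barrier is measured from the separated molecules, save where something else is named. For the level of the geometry itself, the calculation gives a barrier of 7.1 kcal/mol above the separated molecules, in electronic energy at B3LYP-D3(BJ)/def2-SVP in the gas phase. The first single point gives a barrier of 7.1 kcal/mol above the separated molecules, in electronic energy at B3LYP-D3(BJ)/6-31G(d)//B3LYP-D3(BJ)/def2-SVP in the gas phase. The second single point, with a second functional, gives a barrier of 7.9 kcal/mol above the separated molecules, in electronic energy at M06-2X/6-31G(d)//B3LYP-D3(BJ)/def2-SVP in the gas phase. The third single point gives a barrier of 13.2 kcal/mol above the separated molecules, in electronic energy at M06-2X/def2-TZVP//B3LYP-D3(BJ)/def2-SVP in the gas phase.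

Now the energy of the whole step, from the two reactants to the product. For the level of the geometry, the computed result is a reaction energy that comes to -30.6 kcal/mol between the separate, relaxed molecules of the two sides, in electronic energy at B3LYP-D3(BJ)/def2-SVP in the gas phase. The first single point has a reaction energy that comes to -31.5 kcal/mol between the separate, relaxed molecules of the two sides, in electronic energy at B3LYP-D3(BJ)/6-31G(d)//B3LYP-D3(BJ)/def2-SVP in the gas phase. The second has a reaction energy that comes to -40.9 kcal/mol between the separate, relaxed molecules of the two sides, in electronic energy at M06-2X/6-31G(d)//B3LYP-D3(BJ)/def2-SVP in the gas phase. The third has a reaction energy that comes to -33.1 kcal/mol between the separate, relaxed molecules of the two sides, in electronic energy at M06-2X/def2-TZVP//B3LYP-D3(BJ)/def2-SVP in the gas phase.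

Next come the differences in the barrier, each taken against the level of the geometry and in the same sequence of levels. For the first single point, from B3LYP-D3(BJ)/def2-SVP to B3LYP-D3(BJ)/6-31G(d)//B3LYP-D3(BJ)/def2-SVP the barrier, counted from the separated molecules, moves by 0.0 kcal/mol: the two values count as about the same; both barriers are in electronic energy in the gas phase. For the second single point, from B3LYP-D3(BJ)/def2-SVP to M06-2X/6-31G(d)//B3LYP-D3(BJ)/def2-SVP the barrier, counted from the separated molecules, moves by 0.8 kcal/mol: the two values count as about the same; both barriers are in electronic energy in the gas phase. Finally, for the third, from B3LYP-D3(BJ)/def2-SVP to M06-2X/def2-TZVP//B3LYP-D3(BJ)/def2-SVP the barrier, counted from the separated molecules, rises by 6.1 kcal/mol; both barriers are in electronic energy in the gas phase.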